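Which bonds change in the step `c1cc([C@@H:9]([CH:2]=[CH2:3])[O:8][C:5]#[N:6])ccn1>>c1cc(/[CH:9]=[CH:2]\[CH2:3][N:6]=[C:5]=[O:8])ccn1`, and how high is its barrier?

The bonds change in a ring of six reacting atoms at the saddle point: C9, C2, C3, N6, C5 and O8. Read the reactant along that sequence. C9 carries one hydrogen and the nitrogen-containing ring, and it is a stereocentre. C2 and C3 form the vinyl group on C9, with C3 as its methylene end. O8 ties C9 to the cyanate group, in which C5 is triply bonded to N6, and N6 is the free end of that group. The chain of these atoms therefore ends at C3 on one side and at N6 on the other, each of them an atom in a multiple bond.

Now the product. C3 carries N6: N6-C3 forms. C9 has given up O8: O8-C9 breaks. These are the two bonds that appear or vanish, and the other four change in order. C5-O8 rises to a double bond and N6-C5 drops to a double bond, which leaves C5 between two double bonds, the isocyanate group. C9-C2 rises to a double bond and C2-C3 drops to a single bond, and the carbon-carbon double bond of the product stands next to the nitrogen-containing ring. Each atom keeps its valence: C5 and C3 have four bonds on both sides, N6 has three, O8 has two. No hydrogen changes its carbon, no bond of the nitrogen-containing ring takes part, and neither structure bears a formal charge. The stereocentre at C9 is gone in the product, where the drawn double bond has the nitrogen-containing ring and C3 cis.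

No structure was relaxed in a solvent: each number there rests on single points at the gas-phase geometries and is set against the gas phase; energies are electronic, at B3LYP-D3(BJ)/def2-SVP, the barrier counted from the minimum at the reactant end of the path; 0.5 kcal/mol or less counts as about the same. For this step the calculation finds a barrier of 12.7 kcal/mol in the gas phase. For acetonitrile, the conductor-like model lowers the barrier by 1.7 kcal/mol; SMD lowers it by 2.3 kcal/mol. For toluene, the conductor-like model lowers the barrier by 0.9 kcal/mol; SMD lowers it by 1.5 kcal/mol. Acetonitrile leaves the barrier 0.8 kcal/mol below where toluene leaves it, both in the conductor-like model. By charge is meant the IAO charge. The labelled atoms are C9, C2 and C3 of the allyl part and O8, C5 and N6 of the cyanate group, and at them N6-C3 forms, O8-C9 breaks, C5-O8 and C9-C2 rise to double bonds, C2-C3 drops to a single bond and N6-C5 drops from a triple to a double bond. Signs aside, the labelled atoms bear 0.11 e more charge at the transition state than at the reactant end of the path. In every 100 steps computed alike whose labelled atoms bear over 0.10 e more charge, signs aside, at the transition state, acetonitrile in the conductor-like model lowers the barrier in 64, raises it in 15 and leaves it about the same in 21: this step belongs to the 64 with the lower barrier; in SMD acetonitrile lowers this step's barrier.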